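In the reactant `[CH2:8]=[C:7]([CH2:3][N+:6](C)(C)[O-:9])C(OC)OC`, the alkene carbon C7 bears a dimethoxymethyl group, the terminal methylene carbon C8 and the methylene carbon C3. C3 is bonded to N6, which also carries two methyl groups and O9; N6 has a formal positive charge and O9 a formal negative charge. C8 and C3 each bear two hydrogens and no other substituent. The product is `C=C(CON(C)C)C(OC)OC`, and the labelled reaction reads `COC(OC)[C:7](=[CH2:8])[CH2:3][N+:6](C)(C)[O-:9]>>COC(OC)[C:7]([CH2:8][O:9][N:6](C)C)=[CH2:3]`.

The step drawn here, read from left to right, is a [2,3]-Meisenheimer rearrangement of an allylic amine oxide.

The reactant contains the five-atom chain O9, N6, C3, C7, C8, and the two atoms at its ends, O9 and C8, are the ones that become bonded: C8-O9 forms. C3-N6 breaks. C7-C3 rises to a double bond, and C8-C7 drops to a single bond. In the product, O9 stands between C8 and N6, N6 is a neutral amine nitrogen, and C3 is the terminal methylene carbon of the alkene. The product carries no formal charges.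

All barriers rest on electronic energies from B3LYP-D3(BJ)/def2-SVP; the zero of every barrier is the reactant at its lowest located minimum; no structure was relaxed in a solvent model: each such model acts on the gas-phase geometries as they are. This step's barrier is 12.4 kcal/mol in the gas phase and 15.3 kcal/mol in a conductor-like polarizable continuum model of toluene: the change of medium shifts the barrier by +2.9 kcal/mol. Looking at all 45 counted steps of this class, the median shift of the barrier is +2.4 kcal/mol; eight of ten lie between +1.0 kcal/mol and +3.2 kcal/mol; this step is one of the counted; it lies within that span. When a further step of the class is taken up, the barrier in the gas phase plus 2.4 kcal/mol serves as the estimate of the one in the conductor-like model of toluene, the margin being 1.4 kcal/mol, the farthest that the span runs from its median; the margin speaks of the shift alone and leaves open whether the continuum model is right; at 1.4 kcal/mol the margin is over half of the median's 2.4 kcal/mol: the rule says which way the barrier shifts rather than how far. On the present step 12.4 kcal/mol plus 2.4 kcal/mol comes out at 14.8 kcal/mol; the calculation in the conductor-like model of toluene gives 15.3 kcal/mol; the gap, 0.5 kcal/mol, lies inside the margin; the barrier in the gas phase, left as it is, lies 2.9 kcal/mol from the value computed in the conductor-like model of toluene. This step's gas-phase barrier is better taken from ωB97M-V/def2-TZVP, which on the same geometries gives 23.5 kcal/mol.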